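The forecaster's first thought began with this drawing: `O=C1N(c2ccc(Nc3nc(n[c:3]([Cl:1])n3)OCCN)cc2)CCOC1.[c:5]1([O-:7])ccccc1>>c1cc(Nc2n[c:3]([O:7][c:5]3ccccc3)nc(OCCN)n2)ccc1N1CCOCC1=O.[Cl-:1]`. The step is an attack of an anionic nucleophile on a halogen-bearing aromatic carbon. As drawn, C3-O7 forms and C3-Cl1 breaks. The forecaster reasoned that the ring around C3 should be a willing target, with three nitrogens able to hold the incoming negative charge. It reasoned that the alkoxy and anilino groups on the other two ring carbons would push density back into the ring and make C3 less electrophilic. The forecaster expected a soft, delocalised nucleophile in the phenoxide. In the gas phase the forecaster pictured one concerted event, with oxygen arriving as chloride began to loosen. A less willing ring should give a transition state that is not very early. The forecaster expected C3-O7 to stand well beyond its final length at that point, and it expected C3-Cl1 to be stretched only modestly.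

What decides the height? The forecaster expected the phenoxide to be strongly bound to the anilino hydrogen or to the amine of the side chain, and it reasoned that this binding would be partly given up as the oxygen moved to C3. That loss should add to the barrier. The forecaster weighed that loss against the intrinsic barrier of an anion in the gas phase, and it guessed one figure for the whole.

Now for the calculation, and what stands behind it. The origin of both energies and geometries is OrbMol v2, a neural network potential. Gas-phase electronic energy is meant, counted from the complex of both partners.

What separates the two sides of the step? The computation gives a reaction energy of -23.2 kcal/mol between the path's two minima, the products staying together as one complex. How high is the saddle point that has to be climbed? This step carries a barrier that comes to 10.9 kcal/mol. The blind forecast of 14.0 kcal/mol for the barrier turned out 3.1 kcal/mol too high. Just one starting conformer and arrangement of the partners was followed.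

What has to be known about the bonds at the saddle point? GFN2-xTB yielded charges and Wiberg bond orders. The computed structure has a bond order of 0.44 for C3-O7 at the transition state and a bond order of 0.91 for C3-Cl1. The phenoxide's own link, C5-O7, shows a bond order of 1.20 for C5-O7. Has charge moved between the partners? The phenoxide has given up electron density at the saddle point, and the substrate has taken up electron density at the saddle point.

What do the distances add? The yardstick for C3-O7 lies in the product, with C3-O7 measuring 1.34 Å at the product end. The saddle point has C3-O7 measuring 1.86 Å in the transition state. The forecast of 1.90 Å for C3-O7 ended up 0.04 Å too long. The same question goes to C3-Cl1. The reactant has C3-Cl1 at 1.74 Å at the path's reactant end, and the saddle point has C3-Cl1 at 1.77 Å at the transition state. The forecast of 1.95 Å for C3-Cl1 came out 0.18 Å too long. The potential was fitted to ωB97M-V in def2-TZVPD. To match DFT on steps of this kind, the energy of the saddle point was lowered by three tenths of a kcal/mol.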